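A: Look at the groups around the reacting atoms in `[O:2]=[CH:8]c1c(c(c(c(Br)c1)OC)Br)OCc1c(ccc(N(C)C)c1)Br.C1C[C@@H]([C:11]([OH:3])=O)[N:6](/[CH:4]=[CH:10]/C)C1>>c1(c(OCc2c(Br)ccc(c2)N(C)C)c([C@@H:8]([C@H:10](/[CH:4]=[N+:6]2\[C@@H](CCC2)[C:11](=O)[O-:3])C)[OH:2])cc(Br)c1OC)Br`. C8 is the aldehyde carbon, double-bonded to O2 and attached to a benzene ring; one ring position beside it bears a benzyl ether oxygen, the other a hydrogen. In the propanal proline enamine, C10 carries a methyl group and is double-bonded to C4, and C4 is bonded to N6. The ring carbon next to N6 bears the acid group, where O3 holds H3.

B: Which bonds must change?

A: C8-C10 forms and O2-H3 forms, while H3-O3 breaks. C4-C10 becomes single, N6-C4 becomes a double bond, and C8-O2 falls to a single bond. As drawn, the product has a positive charge on N6 and a negative charge on O3. As drawn, the step is an addition of a proline enamine to an aldehyde.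

B: What is open, then? How high is the saddle point, and is that height one number across kinds of energy and zeros?

A: For the energies, gas-phase electronic energy is meant, counted from the separated molecules, save where noted. A neural network potential named OrbMol v2 supplied both energies and geometries. The calculation puts the step at a 4.6 kcal/mol barrier above the separated molecules, in electronic energy. The path was traced from one starting conformer.

B: What about the free energy?

A: In free energy (1 atm, 298 K, low modes treated after Grimme), the barrier counted from the separate molecules lies 16.1 kcal/mol above its value in electronic energy. This gives a 20.7 kcal/mol barrier above the isolated molecules, in free energy.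

B: What is the treatment of low modes after Grimme?

A: Each vibration's entropy is taken between that of a simple oscillator and that of a free rotor, and the softer the vibration, the closer to the rotor.

B: From where else can the count be made?

A: The calculation also has a 17.0 kcal/mol barrier above the complex of both partners, in electronic energy. From the complex of the two partners the electronic barrier is 12.4 kcal/mol higher than from the separated molecules. Beside it stands an 18.4 kcal/mol barrier above the complex of both partners, in free energy.

B: Where does the step lead?

A: This step has a -2.1 kcal/mol reaction energy from start to end of the path (a count that starts at the reactant complex), in electronic energy. The potential was built to copy ωB97M-V with def2-TZVPD. The energy of the saddle point was lowered by three tenths of a kcal/mol, a shift fitted to DFT on steps of this kind. Electronic energies contain no zero-point energy, and a hydrogen moves in this step.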